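The step as drawn is `CCC[C:5]#[N+:9][S-:3].CN(C)C(=O)[C:4]#[N:6]>>CCC[c:5]1[n:9][s:3][c:4](C(=O)N(C)C)[n:6]1`. A propyl chain sits on C5, which is joined to N9 by a triple bond, and N9 carries S3. In the other molecule the dimethylamide group sits on C4, which is joined to N6 by a triple bond.

The step drawn here, read from left to right, is a 1,3-dipolar cycloaddition of a nitrile sulfide to a cyano group. Partner A is `CCC[C:5]#[N+:9][S-:3]`, which bears S3, C5 and N9, and partner B is `CN(C)C(=O)[C:4]#[N:6]`, which bears C4 and N6.

The product holds a five-membered ring. Two bonds form, C5-N6 and S3-C4, and the triple bonds C5-N9 and N6-C4 end up inside that ring. How long are the new contacts at the transition state, and which of the two has come further?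

The optimised structure has 2.04 Å for C5-N6 and 2.59 Å for S3-C4 at the transition state. By bond order is meant the Wiberg bond order in the IAO basis, by charge the IAO charge, at B3LYP-D3(BJ)/def2-SVP. C5-N6 has made 25% of its change in bond order at the transition state, and S3-C4 has made 23% of its change in bond order. At the transition state, C5-N6 and S3-C4 are about equally far along.

What of the two old triple bonds at this point? The same structure has C5-N9 with a bond order of 2.21 at the transition state and N6-C4 with a bond order of 2.55. Where does that place the saddle point between reactant and product? This is an early transition state, and the path runs in one stage.

Which partner gives electrons as the new bonds grow? Partner A has given up 0.11 e of charge at the transition state, and partner B has taken up 0.11 e of charge at the transition state.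

What does it cost to bend each partner into shape? For the energies from here on, unless something else is named, an energy here is a free energy (harmonic, 1 atm) at ωB97M-V/def2-TZVP on geometries from B3LYP-D3(BJ)/def2-SVP in the gas phase and a barrier is counted from the complex of the two partners. In the calculation, the electronic distortion energy of partner A at B3LYP-D3(BJ)/def2-SVP in the gas phase, 16.8 kcal/mol, is larger than that of partner B, 4.5 kcal/mol. What do the two bent partners then gain from each other? The computed structure carries an electronic interaction energy of -21.4 kcal/mol between the two distorted partners at the transition state at B3LYP-D3(BJ)/def2-SVP in the gas phase.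

How high, then, is the step itself? The calculation arrives at a barrier that comes to 16.3 kcal/mol above the complex of the two partners, in free energy (harmonic, 1 atm) at ωB97M-V/def2-TZVP//B3LYP-D3(BJ)/def2-SVP in the gas phase.

And where does the step end, with the ring closed? The path finishes with a reaction energy of -42.6 kcal/mol between the minima at the two ends of the path, in free energy (harmonic, 1 atm) at ωB97M-V/def2-TZVP//B3LYP-D3(BJ)/def2-SVP in the gas phase.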